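`COC(=O)C[C:4]#[N+:9][N-:8][C:6](OC)=[O:3]`

Which bonds have to be made and broken among C4, N9, N8, C6 and O3 in `COC(=O)C[C:4]#[N+:9][N-:8][C:6](OC)=[O:3]>>COC(=O)C[c:4]1[n:9][n:8][c:6](OC)[o:3]1`, and what does the calculation give for this step?

The step drawn here, read from left to right, is a ring closure of an N-acyl nitrile imine to a 1,3,4-oxadiazole. The ring closes through the carbonyl oxygen of the alkoxycarbonyl group on nitrogen, not through that group's alkoxy oxygen.

The reactant is an open chain. C4 is joined to N9 by a triple bond, N9 carries the formal positive charge, and N8, bonded to N9, carries the formal negative charge. C4 also bears a methylene group, and that methylene group carries a methyl ester group. N8 is bonded to C6, the carbonyl carbon of the methoxycarbonyl group: C6 holds O3 by a double bond and also bears a methoxy group.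

The product is a neutral five-membered ring with two adjacent nitrogen atoms and one oxygen atom. C4-O3 is the one new bond, and it joins the carbon of the triple bond to the carbonyl oxygen. No atom loses a partner; what is lost is multiple bonding. C6-O3 drops to a single bond. N8-C6 rises to a double bond. C4-N9, drawn triple in the reactant, is a double bond in an alternating drawing of the ring. The formal charges on N9 and N8 are gone.

Each reaction energy is taken between the reactant and the product, each at its lowest located minimum; one set of geometries, optimised at B3LYP-D3(BJ)/def2-SVP, serves both levels; the energies are electronic, in the gas phase.

The reaction energy of this step is -28.8 kcal/mol at M06-2X/def2-TZVP, -32.1 kcal/mol at ωB97M-V/def2-TZVP: a shift of -3.3 kcal/mol.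

In this class, with 134 steps counted, the same change of level shifts the reaction energy by -3.3 kcal/mol in the median, by -3.6 kcal/mol to -3.1 kcal/mol in eight of ten; this step is among those counted and lies inside that span.

On a further step of the class, the estimate of the reaction energy at ωB97M-V/def2-TZVP is the value at M06-2X/def2-TZVP less 3.3 kcal/mol, allowing 0.3 kcal/mol (how far the span above reaches from its median); it is the shift's spread that the margin measures: how near either level comes to the true value is another matter.

Worked on this step, -28.8 kcal/mol less 3.3 kcal/mol makes -32.1 kcal/mol: the value at ωB97M-V/def2-TZVP, to the tenth.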